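Notes to self, one step. What sits at the reacting atoms, as drawn in `FC(F)(F)[C:3]#[N+:4][S-:2].C/[CH:5]=[N:6]/c1ccccc1>>C[C@@H:5]1[S:2][N:4]=[C:3](C(F)(F)F)[N:6]1c1ccccc1`: a trifluoromethyl group on C3 of the nitrile sulfide, a methyl group and a hydrogen on C5 of the imine, and a phenyl group on N6.

The step drawn here, read from left to right, is a 1,3-dipolar cycloaddition of a nitrile sulfide to an imine.

The left side has two separate molecules. In the nitrile sulfide, C3 is triple-bonded to N4, with a formal plus charge on N4 and a formal minus charge on the terminal sulfur, S2. The imine is neutral, and its N6-C5 double bond is drawn with the methyl group and the phenyl group on opposite sides. The right side has one molecule, a neutral five-membered ring of one sulfur, two nitrogens and two carbons.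

Two bonds form. C3-N6 is a new bond from the nitrile sulfide's carbon to the imine's nitrogen. S2-C5 is a new bond from the sulfur to the imine's carbon. C3-N4, triple on the left, drops to a double bond on the right. N6-C5 drops to a single bond. Neither of these two is lost outright. The formal charges on N4 and S2 are gone in the product. C5 now carries four different groups, S2 among them, and the drawing gives it one defined configuration.

A single level serves throughout, B3LYP-D3(BJ)/def2-SVP in the gas phase, for geometries and harmonic frequencies too; each reaction energy is the difference between the separate, relaxed molecules of the two sides: what the product side has, less what the reactant side has; the class is one in which two molecules become one. A correction of +3.5 kcal/mol leads from this step's reaction energy of -47.6 kcal/mol in electronic energy to -44.1 kcal/mol with zero-point energy. Every vibration keeps some energy even at absolute zero, its zero-point energy; one molecule made from two has more vibrations than the two had together. Over 22,029 computed steps of every class in which two molecules become one (up to 28 non-hydrogen atoms), the correction has a median of +4.5 kcal/mol, and four in five lie between +3.4 kcal/mol and +5.6 kcal/mol; for a similar step of a class not counted here: add 4.5 kcal/mol to its electronic reaction energy; margin 1.1 kcal/mol. That count is mostly of cycloadditions, though, and a whole class of any kind can lie outside its margin. Within the class, over 69 counted steps, the correction has its median at +3.9 kcal/mol; +3.4 kcal/mol to +4.7 kcal/mol holds four of five; this step's own correction lies inside that range. On a further step of the class the estimate of the reaction energy with zero-point energy is its electronic reaction energy plus 3.9 kcal/mol, give or take 0.8 kcal/mol, that range's farthest reach from its median; such a margin covers the correction alone and says nothing of how accurate either reaction energy is. Worked on this step, the rule by the count of molecules gives -43.1 kcal/mol; computed: -44.1 kcal/mol; 1.0 kcal/mol apart, inside the count's margin of 1.1 kcal/mol. By the class's median, -47.6 kcal/mol plus 3.9 kcal/mol, the estimate for this step is -43.7 kcal/mol: a gap of 0.4 kcal/mol to the computed -44.1 kcal/mol, inside the class's margin of 0.8 kcal/mol; of the two the class's rule lands nearer.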